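The forecaster saw `O=C1CC[N+:1](=[CH2:3])[N-:2]1.COC(=O)C[C:5]#[C:8]C>>COC(=O)C[C:5]1=[C:8](C)[N:2]2C(=O)CC[N:1]2[CH2:3]1` and thought of one ring closing in a single move. The step drawn here, read from left to right, is a 1,3-dipolar cycloaddition of an azomethine imine to an alkyne. Partner A is `[CH2:3]=[N+:1]1CCC(=O)[N-:2]1`, which bears N1, N2 and C3, and partner B is `C[C:8]#[C:5]CC(=O)OC`, which bears C5 and C8.

I read the drawing for myself before going on. Partner A is built on a five-membered ring. That ring holds N1, N2, a carbonyl carbon and two methylene carbons. The carbonyl carbon is bonded to N2. N1 carries the formal plus charge and the exocyclic methylene C3. N2 carries the formal minus charge. Partner B is an open chain with a triple bond. C8 bears a methyl group. C5 bears a methylene, and that methylene bears the ester group. Now I commit to the bonds. C3-C5 forms. N2-C8 forms. C3-N1 drops to a single bond. C5-C8 is drawn triple on the left and double on the right. The new ring holds N1, N2, C3, C5 and C8.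

Back to the forecaster. The forecaster judged the alkyne to be only weakly polarized. It reasoned that the dipole would decide the geometry. The forecaster thought C3 the more reactive carbon site. It thought C5 slightly more electron rich than C8. It expected C3-C5 to be clearly shorter than N2-C8 at the transition state. The forecaster reasoned that the step would be strongly exothermic. An early transition state should come with that, both forming bonds still long. For the barrier, the forecaster thought the distortion of the two partners would cost a modest amount. It expected an entropic penalty for bringing two molecules together. It argued that an unactivated alkyne should face a barrier somewhat above those of activated alkynes.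

Now the calculation. I start with the shape of the path. The path has a single stage. I take the carbon end of the new ring. The optimised structure places C3-C5 at 2.13 Å at the transition state. The forecast of 2.20 Å for C3-C5 came out 0.07 Å too long, which counts as a hit. I move to the nitrogen end. The same structure places N2-C8 at 2.35 Å. The forecast of 2.45 Å for N2-C8 came out 0.10 Å too long, which counts as a hit. Then come C3-C5 at 1.52 Å at the product end of the path and N2-C8 at 1.40 Å.

How far have the bonds come? The charges are IAO charges and the bond orders are of Wiberg's kind, in the IAO basis, at B3LYP-D3(BJ)/def2-SVP. The saddle point carries a bond order of 0.37 for C3-C5 at the transition state and a bond order of 0.23 for N2-C8. I check the two bonds already present in the partners. They carry a bond order of 1.39 for C3-N1 and a bond order of 2.42 for C5-C8. C3-C5 stands at 36% of its change in bond order, and N2-C8 stands at 22% of its change in bond order. The two forming bonds have made 29% of their change in bond order on average. I also note a synchronicity of 0.75 at the transition state. The blind forecast that the transition state would be early holds: the transition state is early.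

Energies are next. Unless something else is named, barriers are counted from the separated molecules and given in free energy (low modes after Grimme, 1 atm), in the gas phase, at ωB97M-V/def2-TZVP//B3LYP-D3(BJ)/def2-SVP. I begin with the orbitals of the two partners. The gap from the HOMO of partner B to the LUMO of partner A at B3LYP-D3(BJ)/def2-SVP, 5.3 eV, is smaller than the gap from the HOMO of partner A to the LUMO of partner B at B3LYP-D3(BJ)/def2-SVP, 6.4 eV. Then I price the reshaping of each partner. The electronic distortion energy of partner A at B3LYP-D3(BJ)/def2-SVP in the gas phase, 12.5 kcal/mol, and that of partner B, 13.1 kcal/mol, are about the same. Next comes an electronic interaction energy of -23.7 kcal/mol between the two distorted partners at the transition state at B3LYP-D3(BJ)/def2-SVP in the gas phase. The step as a whole has a reaction energy of -41.4 kcal/mol in free energy (low modes after Grimme, 1 atm) between the separate, relaxed molecules of the two sides at ωB97M-V/def2-TZVP//B3LYP-D3(BJ)/def2-SVP in the gas phase. I end on the height of the path. The climb comes out as a 23.3 kcal/mol barrier in free energy (low modes after Grimme, 1 atm) above the separated molecules at ωB97M-V/def2-TZVP//B3LYP-D3(BJ)/def2-SVP in the gas phase. The blind forecast of 28.0 kcal/mol for the barrier in free energy (low modes after Grimme, 1 atm) above the separated molecules at ωB97M-V/def2-TZVP//B3LYP-D3(BJ)/def2-SVP in the gas phase came out 4.7 kcal/mol too high.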